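In `C[SiH:1](C)[CH2:3][CH:6]=[O:9]>>C[SiH:1](C)[O:9][CH:6]=[CH2:3]`, the bond to be made is Si1-O9 and the bond to be broken is Si1-C3. As drawn, from left to right, this step is a 1,3-shift of a silyl group from carbon to oxygen.

The reactant is an aldehyde with a silicon group on the carbon next to the carbonyl. Si1 carries two methyl groups and one hydrogen, and its fourth bond goes to C3. C3 is a methylene carbon with two hydrogens, joined to Si1 on one side and to C6 on the other. C6 is the aldehyde carbon: it bears one hydrogen and is double-bonded to O9. O9 is bonded to C6 alone and carries no other group. Neither molecule as drawn has a formal charge or a ring.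

Silicon stands on carbon on the left of the arrow and on oxygen on the right, and the two methyl groups and the hydrogen on Si1 stay on silicon. Nothing enters and nothing leaves: reactant and product are isomers. C3 and C6 are bonded to each other in both structures, and so are C6 and O9.

The product is a silyl enol ether. New in it is the Si1-O9 bond, with O9 now linking silicon to C6. C3-C6 rises to a double bond and C6-O9 drops to a single bond. C3 now bears two hydrogens and no silicon, a methylene end, and C6 keeps its hydrogen.

Both barriers are electronic energies in the gas phase, counted from the reactant at its lowest located minimum, on geometries from B3LYP-D3(BJ)/def2-SVP. This step's barrier reads 35.0 kcal/mol at B3LYP-D3(BJ)/def2-SVP and 33.9 kcal/mol at B3LYP-D3(BJ)/def2-TZVP, a move by -1.1 kcal/mol. For that change the class's median is -1.6 kcal/mol over 118 steps computed alike; eight of ten lie between -2.1 kcal/mol and -1.2 kcal/mol; this step lies over the upper end of that span. For a next step of this class computed alike: add the class's median to the barrier at B3LYP-D3(BJ)/def2-SVP and allow for 0.5 kcal/mol: in eight of ten or more of these steps the sum lay that near the barrier at B3LYP-D3(BJ)/def2-TZVP. For this step too the sum came within the allowance: 33.4 kcal/mol, 0.5 kcal/mol from its barrier at B3LYP-D3(BJ)/def2-TZVP; that allowance is the span's longer side: a step can lie beyond the nearer end of the span and within the allowance; taken as it is, the barrier at B3LYP-D3(BJ)/def2-SVP misses that at B3LYP-D3(BJ)/def2-TZVP by 1.1 kcal/mol; this step is one of the 118 steps counted.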